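Two bonds have to break in `CC(C)(C)C[C@:3]1([O:9]C)[N:8]=[N:5]1>>CC(C)(C)C[C:3][O:9]C.[N:8]#[N:5]`: C3-N8 and C3-N5. The reactant holds a three-membered ring of one carbon and two nitrogens. C3 is the ring carbon; outside the ring it carries the methoxy group through O9 and a methylene bearing a tert-butyl group. N8-N5 is drawn double in the ring and triple in the dinitrogen that leaves. In the product, C3 has two neighbours, O9 and the methylene carbon.

As drawn, from left to right, this step is a loss of dinitrogen from a diazirine to a carbene.

How high is the saddle point between these structures, and is one number enough to describe it? Which kind of energy is meant, and from which zero? One convention comes first: barriers are counted from the reactant at its lowest located minimum; unless something else is named they are given in electronic energy, in the gas phase, at ωB97M-V/def2-TZVP//B3LYP-D3(BJ)/def2-SVP. On that convention the calculation finds a barrier of 29.2 kcal/mol in electronic energy above the reactant at its lowest located minimum at ωB97M-V/def2-TZVP//B3LYP-D3(BJ)/def2-SVP in the gas phase.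

What happens to that figure once the vibrations enter? The first term to bring in is zero-point energy, and the step then has a barrier of 27.3 kcal/mol in electronic energy with zero-point energy above the reactant at its lowest located minimum at ωB97M-V/def2-TZVP//B3LYP-D3(BJ)/def2-SVP in the gas phase. Enthalpy comes next, and here the computed step has a barrier of 27.4 kcal/mol in enthalpy above the reactant at its lowest located minimum at ωB97M-V/def2-TZVP//B3LYP-D3(BJ)/def2-SVP in the gas phase.

And the free energy? The free energy of activation is the difference in Gibbs free energy between the transition state and the reactant at a given temperature and standard state. With the vibrations treated as harmonic, the step has a barrier of 27.9 kcal/mol in free energy (harmonic, 1 atm) above the reactant at its lowest located minimum at ωB97M-V/def2-TZVP//B3LYP-D3(BJ)/def2-SVP in the gas phase. The low modes can be handled in another way, and that treatment gives a barrier of 27.4 kcal/mol in free energy (low modes after Grimme, 1 atm) above the reactant at its lowest located minimum at ωB97M-V/def2-TZVP//B3LYP-D3(BJ)/def2-SVP in the gas phase.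

Does the standard state change these two figures? With the other standard state, the harmonic treatment gives a barrier of 27.9 kcal/mol in free energy (harmonic, 1 M) above the reactant at its lowest located minimum at ωB97M-V/def2-TZVP//B3LYP-D3(BJ)/def2-SVP in the gas phase, and the low-mode treatment gives a barrier of 27.4 kcal/mol in free energy (low modes after Grimme, 1 M) above the reactant at its lowest located minimum at ωB97M-V/def2-TZVP//B3LYP-D3(BJ)/def2-SVP in the gas phase.

From where is the climb counted? One molecule reacts here, and the path running down from the saddle point toward it ends in a minimum. The step has a barrier of 29.2 kcal/mol in electronic energy above the minimum at the reactant end of the path at ωB97M-V/def2-TZVP//B3LYP-D3(BJ)/def2-SVP in the gas phase.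

Where does the step lead? Its far end holds dinitrogen and the carbene.

The step shows a 1.0 kcal/mol reaction energy in electronic energy between the minima at the two ends of the path at B3LYP-D3(BJ)/def2-SVP in the gas phase.

The step has a -4.9 kcal/mol reaction energy in electronic energy between the minima at the two ends of the path at ωB97M-V/def2-TZVP//B3LYP-D3(BJ)/def2-SVP in the gas phase.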